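`O=[C:7]=[CH:8]Br.C1CC([CH:9]=[O:5])C1>>O=[C:7]1[C@@H:8](Br)[C@H:9](C2CCC2)[O:5]1`

`O=[C:7]=[CH:8]Br.FC(F)[CH:9]=[O:5]>>O=[C:7]1[C@H:8](Br)[C@@H:9](C(F)F)[O:5]1`

The two reactions shown share their class: either one, taken from left to right as drawn, is a [2+2] cycloaddition of a ketene with a carbonyl compound to a beta-lactone.

The cyclobutyl member and the difluoromethyl member share the ketene on their left-hand side: bromoketene, with C7 doubly bonded to C8 and the bromine on C8. Beside it, each left-hand side holds an aldehyde, with C9 doubly bonded to O5. The right-hand side of each reaction holds one molecule, a beta-lactone whose four-membered ring consists of C7, C8, C9 and O5. The bond changes are the same in both reactions. The new bond C8-C9 forms between the ketene carbon bearing the bromine and the aldehyde carbon, and the new bond C7-O5 forms between the central ketene carbon and the aldehyde oxygen. C8-C7 drops to a single bond, and C9-O5 drops to a single bond. The one group that is changed is the substituent on C9: a cyclobutyl ring in the cyclobutyl member, a difluoromethyl group in the difluoromethyl member. On both sides it stands directly on an atom whose bonds change. On the left-hand side that atom is the carbonyl carbon of the aldehyde; on the right-hand side it is the ring carbon between C8 and O5.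

Two reaction energies within 1.0 kcal/mol of each other are too close to call; otherwise the more negative one is named as the lower; one definition serves both members: right-hand side less left-hand side, taken between the separate, relaxed molecules of the two sides; the reaction energies compared are electronic ones, for the gas phase; structures are not part of the comparison: reactants and products are those optimised at B3LYP-D3(BJ)/def2-SVP for both levels. Taken at B3LYP-D3(BJ)/def2-SVP, the reaction energy is -37.7 kcal/mol in the cyclobutyl member's case and -40.4 kcal/mol in the difluoromethyl member's; the difference comes to 2.7 kcal/mol, and the lower value belongs to the difluoromethyl member. The cyclobutyl member has a reaction energy of -38.2 kcal/mol at ωB97M-V/def2-TZVP, the difluoromethyl member one of -40.2 kcal/mol; the two differ by 2.0 kcal/mol, with the difluoromethyl member the lower. The difference, the difluoromethyl member's reaction energy less the cyclobutyl member's, is itself a reaction energy: that of a formal exchange, the difluoromethyl member's reaction run forwards and the cyclobutyl member's run backwards. On going from B3LYP-D3(BJ)/def2-SVP to ωB97M-V/def2-TZVP the reaction energy of the cyclobutyl member shifts by -0.5 kcal/mol, the one of the difluoromethyl member by +0.2 kcal/mol; the difference reads -2.7 kcal/mol at B3LYP-D3(BJ)/def2-SVP and -2.0 kcal/mol at ωB97M-V/def2-TZVP and so changes by 0.7 kcal/mol. The count for this class covers 461 pairs built from 357 reactions: a pair's difference changes by a median of 0.4 kcal/mol, against 0.8 kcal/mol for a reaction energy alone, both as sizes; in eight pairs out of ten the change is 0.9 kcal/mol or less; for the 393 pairs that can be ranked at B3LYP-D3(BJ)/def2-SVP, the ranking at ωB97M-V/def2-TZVP is the same in 382, reversed in none and too close to call in 11; this pair is part of that count. In the case of one more pair from this class, the difference at B3LYP-D3(BJ)/def2-SVP serves as the estimate at ωB97M-V/def2-TZVP, to within 0.9 kcal/mol eight times out of ten; of the 393 ranked pairs the ranking survives in 382; the 0.4 kcal/mol of a difference compares with 0.8 kcal/mol for a reaction energy on its own: at least double; what is measured is the change of level, not the error of either level. In this pair the difference changes by 0.7 kcal/mol, within the rule's 0.9 kcal/mol; and the difluoromethyl member keeps the lower reaction energy from B3LYP-D3(BJ)/def2-SVP to ωB97M-V/def2-TZVP.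

How often such an estimate holds was counted on some computed cases of the class; for further cases it may hold less often.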